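`CC(C)/[CH:7]=[S+:8]/[O-:5].C[C:6](C1CC1)=[CH2:9]>>CC(C)[C@H:7]1[S:8][O:5][CH2:9][C@@:6]1(C)C1CC1`

`CC(C)/[CH:7]=[S+:8]/[O-:5].CCO[C:6](C)=[CH2:9]>>CCO[C@:6]1(C)[C@H:7](C(C)C)[S:8][O:5][CH2:9]1`

Each of the two reactions drawn here, read from left to right, is a 1,3-dipolar cycloaddition of a sulfine (a thiocarbonyl oxide) to an alkene.

One group on C6 separates the two reactions: the cyclopropyl member has a cyclopropyl ring there, bonded through one of its ring carbons, and the ethoxy member has an ethoxy group, bonded through its oxygen. The sulfine is the same in both: an isopropyl group and a hydrogen stand on C7, C7 is double-bonded to the positively charged S8, and S8 carries the negatively charged O5. The alkene is terminal in both members: C9 is a methylene end, and C6, at the other end of the double bond, bears a methyl group beside the varied group. Two new bonds form, C7-C6 and O5-C9. C7-S8 drops to a single bond, and C6-C9 drops to a single bond. The varied group sits directly on C6, an atom that gains a bond. Each product is a neutral, saturated five-membered ring with the atoms in the sequence C7, S8, O5, C9, C6. In it, C7 bears the isopropyl group and a hydrogen, and C6 is a quaternary carbon bearing the methyl group and the varied group.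

The zero of both barriers is the separated molecules; both kinds of energy rest on the geometries computed at B3LYP-D3(BJ)/def2-SVP, and the harmonic frequencies are computed there too; all barriers here come from one level, B3LYP-D3(BJ)/def2-SVP, in the gas phase; gaps of 1.0 kcal/mol or less are left uncalled; a free energy here means 298.15 K and an ideal gas at 1 atm for every molecule; from two separated molecules a barrier in free energy also counts the free motion that is lost when the two move as one at the saddle point, which the electronic energy leaves out. Each member's transition state is the exo one; the endo paths are not compared here. Endo and exo go by the alkene's methyl group here, and not by the group that is varied. The cyclopropyl member comes to a barrier of 11.5 kcal/mol in electronic energy, the ethoxy member to one of 16.8 kcal/mol, a gap of 5.3 kcal/mol with the cyclopropyl member as the lower. In free energy, the cyclopropyl member has a barrier of 27.0 kcal/mol and the ethoxy member one of 31.7 kcal/mol: the two lie 4.7 kcal/mol apart, and the cyclopropyl member has the lower barrier. The change from electronic energy to free energy moves the cyclopropyl member's barrier by +15.5 kcal/mol and the ethoxy member's by +14.9 kcal/mol; the gap between the two, counted as the ethoxy member's barrier less the cyclopropyl member's, changes from +5.3 kcal/mol to +4.7 kcal/mol, by 0.6 kcal/mol. For the 436 pairs counted in this class, which 356 reactions make up, barriers move by 14.8 kcal/mol in the median, gaps by 0.4 kcal/mol, each taken without its sign; in eight of ten pairs the gap moves by 0.8 kcal/mol at most; counted over the 297 pairs whose gap is called in electronic energy: the same order in free energy in 245, the other order in none, too close to call in 52; this pair is one of those counted. For a further pair of this class, what the gap is in electronic energy serves as the estimate in free energy, and 0.8 kcal/mol is what eight of ten keep within; against a gap's 0.4 kcal/mol, a barrier's own median move is 14.8 kcal/mol: twice as much or more; how true the harmonic treatment is lies outside these numbers. This pair's gap moves by 0.6 kcal/mol, within the 0.8 kcal/mol that eight of ten keep; the pair's order holds: the cyclopropyl member has the lower barrier in electronic energy and in free energy.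

How often such an estimate holds was counted on some computed cases of the class; for further cases it may hold less often.

The def2-SVP basis is too small for the bonds of oxidised sulfur. Outside that comparison, on the same geometries, the more reliable ωB97M-V/def2-TZVP gives electronic barriers of 23.3 kcal/mol for the cyclopropyl member and 30.5 kcal/mol for the ethoxy member.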